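What sits on the reacting atoms in `COC[N:2]=[N+:7]=[N-:6].FC(F)(F)C[C:9]#[CH:8]>>COC[n:2]1[n:7][n:6][c:9](CC(F)(F)F)[cH:8]1`? N2 of the azide carries a methoxymethyl group, so an ether oxygen stands one carbon away from it. N7 stands between N2 and N6, and N6 is the free end of the azide. On the alkyne, C8 carries only hydrogen, while C9 carries a methylene that bears the trifluoromethyl group.

Which bonds are new? They are N2-C8 and N6-C9. The drawn product is a five-membered ring with three nitrogens in a row. As drawn, from left to right, this step is a 1,3-dipolar cycloaddition of an azide to an alkyne.

What should this step cost? The forecaster reasoned that the azide would have to bend and the alkyne would have to distort while the new bonds were still long. The trifluoromethyl group behind its methylene should trim the barrier slightly.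

What should it release? The forecaster reasoned that turning the triple bond and the azide's cumulated system into a ring would release energy.

How high is the climb in the calculation? Here the level is ωB97M-V/def2-TZVP//B3LYP-D3(BJ)/def2-SVP in the gas phase, energies are told in electronic energy and a barrier is measured from the separated molecules, save where something else is named. The calculation finds an 18.2 kcal/mol barrier at ωB97M-V/def2-TZVP//B3LYP-D3(BJ)/def2-SVP in the gas phase, in electronic energy, above the separated molecules. The blind forecast of 24.0 kcal/mol for the barrier in electronic energy above the separated molecules at ωB97M-V/def2-TZVP//B3LYP-D3(BJ)/def2-SVP in the gas phase lies 5.8 kcal/mol over the calculated value.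

What happens to that figure when the kind of energy changes? Zero-point energy gives an 18.9 kcal/mol barrier at ωB97M-V/def2-TZVP//B3LYP-D3(BJ)/def2-SVP in the gas phase, in electronic energy with zero-point energy, above the separated molecules. Enthalpy gives an 18.6 kcal/mol barrier at ωB97M-V/def2-TZVP//B3LYP-D3(BJ)/def2-SVP in the gas phase, in enthalpy, above the separated molecules.

The free energy of activation is the gap in free energy between the saddle point and the separated molecules, the quantity that enters a rate. The harmonic treatment gives a 30.8 kcal/mol barrier at ωB97M-V/def2-TZVP//B3LYP-D3(BJ)/def2-SVP in the gas phase, in free energy (harmonic, 1 atm), above the separated molecules. The treatment of the low modes gives a 32.1 kcal/mol barrier at ωB97M-V/def2-TZVP//B3LYP-D3(BJ)/def2-SVP in the gas phase, in free energy (low modes after Grimme, 1 atm), above the separated molecules. The other standard state gives a 28.9 kcal/mol barrier at ωB97M-V/def2-TZVP//B3LYP-D3(BJ)/def2-SVP in the gas phase, in free energy (harmonic, 1 M), above the separated molecules for the harmonic treatment. With the low modes it gives a 30.2 kcal/mol barrier at ωB97M-V/def2-TZVP//B3LYP-D3(BJ)/def2-SVP in the gas phase, in free energy (low modes after Grimme, 1 M), above the separated molecules.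

What do other levels make of the same geometries? With the saddle point and the minima on both sides kept as optimised at B3LYP-D3(BJ)/def2-SVP, the barrier in electronic energy above the separated molecules in the gas phase comes to 12.7 kcal/mol at B3LYP-D3(BJ)/def2-SVP, 20.7 kcal/mol at M06-2X/def2-TZVP, 15.7 kcal/mol at PBE0-D3(BJ)/def2-TZVP, 16.3 kcal/mol at ωB97X-D/def2-SVP and 18.2 kcal/mol at ωB97M-V/def2-TZVP. Going from B3LYP-D3(BJ)/def2-SVP to PBE0-D3(BJ)/def2-TZVP//B3LYP-D3(BJ)/def2-SVP, in electronic energy in the gas phase, raises the barrier, counted from the separated molecules, by 3.0 kcal/mol. Going from B3LYP-D3(BJ)/def2-SVP to ωB97X-D/def2-SVP//B3LYP-D3(BJ)/def2-SVP, in electronic energy in the gas phase, raises the barrier, counted from the separated molecules, by 3.6 kcal/mol. Going from B3LYP-D3(BJ)/def2-SVP to M06-2X/def2-TZVP//B3LYP-D3(BJ)/def2-SVP, in electronic energy in the gas phase, raises the barrier, counted from the separated molecules, by 8.0 kcal/mol.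

Where does the step lead? The path ends at a -69.6 kcal/mol reaction energy at ωB97M-V/def2-TZVP//B3LYP-D3(BJ)/def2-SVP in the gas phase, in electronic energy, between the minima at the two ends of the path. The geometry's own level gives a -67.0 kcal/mol reaction energy at B3LYP-D3(BJ)/def2-SVP in the gas phase, in electronic energy, between the minima at the two ends of the path. The two sides come to a -76.6 kcal/mol reaction energy at ωB97M-V/def2-TZVP//B3LYP-D3(BJ)/def2-SVP in the gas phase, in electronic energy, between the separate, relaxed molecules of the two sides. The blind forecast of -60.0 kcal/mol for the reaction energy in electronic energy between the separate, relaxed molecules of the two sides at ωB97M-V/def2-TZVP//B3LYP-D3(BJ)/def2-SVP in the gas phase lies 16.6 kcal/mol over the calculated value.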